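Which groups sit on the reacting atoms of `[CH:1]#[N+:6][O-:2].CO[C:9]1=[CH:3]C(=O)CCC1>>CO[C@@:9]12CCCC(=O)[C@@H:3]1[CH:1]=[N:6][O:2]2`? One partner, `[CH:1]#[N+:6][O-:2]`, is a nitrile oxide: a chain of three atoms, C1, N6 and O2. C1 carries one hydrogen and a triple bond to N6, N6 bears the positive formal charge and O2 the negative one. The other partner, `CO[C:9]1=[CH:3]C(=O)CCC1`, is a six-membered carbon ring with a ketone group. Its double bond joins C9 and C3. C9 carries the methoxy group and a ring methylene; C3 carries one hydrogen and stands next to the ketone carbon.

Which bonds must form? The product `CO[C@@:9]12CCCC(=O)[C@@H:3]1[CH:1]=[N:6][O:2]2` settles this by its connections. C1 is bonded to C3 there, and O2 to C9, so two bonds form: C1-C3 and O2-C9. Each of them joins one end of the three-atom chain to one end of the ring double bond.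

What becomes of the bonds already present? C3-C9 drops to a single bond. C1-N6 is a triple bond on the left of the arrow and a double bond on the right. N6-O2 is drawn single on both sides. The product shows no formal charge on N6 or O2.

What do the two ring carbons carry in the product? C9 holds four single bonds: to the methoxy oxygen, to O2, to C3 and to the ring methylene. C3 holds its hydrogen, C1, C9 and the ketone carbon. The ketone group and the methoxy group stand unchanged as drawn. A new ring closes through C1, N6, O2, C9 and C3.

What shape does the step take at its saddle point? At the transition state the reacting atoms form a ring of five atoms, and C1-C3 and O2-C9 belong to the same step.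

How high is the barrier of this step?

No structure was relaxed in a solvent: each number there rests on single points at the gas-phase geometries and is set against the gas phase; energies are electronic, at B3LYP-D3(BJ)/def2-SVP, the barrier counted from the complex of the two partners; 0.5 kcal/mol or less counts as about the same. For this step the calculation gives a barrier of 14.4 kcal/mol in the gas phase.

For acetonitrile, the conductor-like model lowers the barrier by 0.7 kcal/mol; SMD lowers it by 0.9 kcal/mol. For toluene, the conductor-like model lowers the barrier by 0.4 kcal/mol; SMD lowers it by 0.3 kcal/mol: both count as about the same as in the gas phase. Acetonitrile and toluene leave the barrier about where the other does, 0.3 kcal/mol apart, both in the conductor-like model.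

Charges are IAO charges. The labelled atoms are C1, N6 and O2 of the nitrile oxide and C3 and C9 of the ring double bond; at them C1-C3 and O2-C9 form, C3-C9 drops to a single bond, C1-N6 drops to a double bond, and N6-O2 stands single as drawn on both sides. The labelled atoms bear 0.18 e less charge, whatever its sign, at the transition state than at the reactant end of the path. Of every 100 steps computed alike whose labelled atoms bear over 0.10 e less charge, signs aside, at the transition state, acetonitrile in the conductor-like model lowers the barrier in 30, leaves it about the same in 35 and raises it in 35: this step is one of the 30 with the lower barrier; in SMD acetonitrile lowers this step's barrier.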